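In `C[C:6](C)=[O+:9][O-:4].COCC1([SH:1])CC1>>COCC1([S:1][C:6](C)(C)[O:9][OH:4])CC1` the bonds to be made are C6-S1 and O4-H1, and the bond to be broken is S1-H1. H1 moves from S1 to O4, while C6, the carbon of `C[C:6](C)=[O+:9][O-:4]` that bears the two methyl groups, takes S1 as a new neighbour. C6-O9 drops to a single bond in the same step. The formal charges on O9 and O4 are gone in the product, which has a chain running from S1 through C6, O9 and O4 to H1.

What is changed between the two reactions? The methoxymethyl partner `COCC1([SH:1])CC1` and the methoxycarbonyl partner `COC(=O)C1([SH:1])CC1` differ in one group. Both partners have a three-membered carbon ring. The varied group is attached to the ring carbon that holds S1. One atom therefore lies between the group and S1, the atom that gains C6 and gives up H1. Does a change at this distance reach the barrier? Does it reach the bonds at S1, or the end of the step?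

Now the barrier. Energies are given in electronic energy at ωB97M-V/def2-TZVP//B3LYP-D3(BJ)/def2-SVP in the gas phase and a barrier is counted from the separated molecules, unless something else is named. With the two partners set side by side, from the methoxymethyl member to the methoxycarbonyl member the barrier in electronic energy above the separated molecules at ωB97M-V/def2-TZVP//B3LYP-D3(BJ)/def2-SVP in the gas phase goes down by 1.7 kcal/mol, from -2.6 kcal/mol to -4.3 kcal/mol.

Where on the path does the saddle point stand in each member? By bond order is meant the Wiberg bond order in the IAO basis, at B3LYP-D3(BJ)/def2-SVP. In the calculation, the transition state is early in both members.

The atom beside the ring carbon is S1. The bonds to ask about next are C6-S1 and S1-H1: how long is each in the two members, and how much of its change in bond order has each made? The same questions then go to O4-H1, the bond that takes up H1. The two members are about the same in the C6-S1 distance, the O4-H1 distance, the S1-H1 distance, the share of its change in bond order that C6-S1 has made, the share of its change in bond order that O4-H1 has made and the share of its change in bond order that S1-H1 has made, all at the transition state.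

Within each member, how do the two bonds to H1 stand against each other? In the optimised structures, at the transition state of the methoxymethyl member, O4-H1 and S1-H1 are about equally far along. With the methoxycarbonyl group in place, O4-H1 and S1-H1 are about equally far along at the transition state of the methoxycarbonyl member.

Where does the step end? Each product holds the new chain on the ring carbon that carries the varied group. In the calculation, the reaction energy in electronic energy between the separate, relaxed molecules of the two sides at ωB97M-V/def2-TZVP//B3LYP-D3(BJ)/def2-SVP in the gas phase for the methoxymethyl member, -46.4 kcal/mol, and that for the methoxycarbonyl member, -46.6 kcal/mol, are about the same.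

Does the difference in the barrier hang on the level of theory? The optimised structures carry an energy of their own: the barrier in electronic energy above the separated molecules at B3LYP-D3(BJ)/def2-SVP in the gas phase for the methoxycarbonyl member, -11.0 kcal/mol, is lower than that for the methoxymethyl member, -9.7 kcal/mol.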